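Let me read the two molecules as drawn. One partner is `C[C:6](O)=[O:9]`. Its carbon C6 carries a methyl group, a hydroxyl group and the doubly bonded oxygen O9. The other partner is `O=[C:1]([NH2:3])[CH3:7]`. Its carbon C1 carries a carbonyl oxygen, the nitrogen N3 and the methyl carbon C7. N3 bears the hydrogen H3.

Now the products. I get `O=[C:1]=[NH:3]` and `C[C:6](O)([OH:9])[CH3:7]`. So the methyl carbon changes hands. C7-C1 breaks. C6-C7 forms. The hydrogen changes hands too. N3-H3 breaks. O9-H3 forms. C1-N3 rises to a double bond. C6-O9 drops to a single bond. The reacting atoms close a ring of six atoms at the transition state. I commit to that bookkeeping and move on.

What would one expect from the structures alone? The forecaster reasoned that a saturated carbon moving between two carbonyl carbons as a carbanion-like unit should be costly. It reasoned that the bridging methyl would overlap poorly with both sides. The forecaster judged the products to be much less stable than the reactants, so the transition state should come late. The forecaster argued that C1 would push the methyl out as it turns toward the linear product, so C7-C1 should loosen ahead of C6-C7. It thought the proton shift would trail the carbon reorganization, so that the path would show two stages.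

Now I walk the path. I need conventions before any number. On energies, barriers are counted from the complex of the two partners; unless something else is named they are given in electronic energy, in the gas phase, at B3LYP-D3(BJ)/def2-SVP. On bonds, the bond orders are of Wiberg's kind, in the IAO basis.

I start near the reactant end. There I look at where the methyl carbon stands between its two carbons, and where the hydrogen stands between nitrogen and oxygen. In the calculation, 4% into the stretch of the path in which the bonds change, the electronic energy at B3LYP-D3(BJ)/def2-SVP in the gas phase stands at 38.0 kcal/mol above the complex of the two partners; C6-C7 is 2.42 Å long (bond order 0.03), O9-H3 is 1.64 Å long (0.10), C7-C1 is 1.71 Å long (0.89), N3-H3 is 1.02 Å long (0.80).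

Next question: where is the top? I find that the transition state lies at 48% of the stretch of the path in which the bonds change. How high is it? The computed path tops out at a barrier of 91.5 kcal/mol in electronic energy above the complex of the two partners at B3LYP-D3(BJ)/def2-SVP in the gas phase. The second level returns a barrier of 93.6 kcal/mol in electronic energy above the complex of the two partners at ωB97M-V/def2-TZVP//B3LYP-D3(BJ)/def2-SVP in the gas phase. As to the height, the blind forecast of 68.0 kcal/mol for the barrier in electronic energy above the complex of the two partners at B3LYP-D3(BJ)/def2-SVP in the gas phase came out 23.5 kcal/mol too low.

How do the hydrogen and the methyl carbon compare at the top? For the two bonds to hydrogen, N3-H3 and O9-H3 are about equally far along at the transition state. Against the new carbon-carbon bond, O9-H3 is further along than C6-C7 at the transition state. On that comparison, the guess that the proton shift would trail the carbon reorganization does not hold. The blind forecast that the transition state would be late holds: judged by how far the bond changes have come, the transition state is late.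

I go on past the top, toward the product side. Again I look at the same four bonds. On this side, 75% into the stretch of the path in which the bonds change, the electronic energy at B3LYP-D3(BJ)/def2-SVP in the gas phase stands at 75.9 kcal/mol above the complex of the two partners; C6-C7 is 1.85 Å long (bond order 0.81), O9-H3 is 0.99 Å long (0.73), C7-C1 is 2.29 Å long (0.10), N3-H3 is 1.65 Å long (0.14).

Two questions remain. One is the sequence of the two carbon-carbon bonds. Here the blind forecast that C7-C1 would change before C6-C7 along the path has the numbers leaning its way: the bond orders put C7-C1 slightly ahead, though not by enough on every measure for a firm call. The other is the shape of the whole path, and on that the forecast that the path would run in two stages does not hold: the path runs in one stage.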